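`C[BH-:1](C)[O+:5]=[CH:9]Cc1ccco1`

At the reactant end of the path, start with a boron atom that has four bonds. B1 carries two methyl groups and the hydrogen H1, and it is also bonded to O5. O5 is double-bonded to C9. C9 carries one hydrogen of its own and a methylene group, and that methylene group links it to a furan ring of five atoms. As drawn, B1 has a formal minus charge and O5 a formal plus charge.

The reaction as drawn is `C[BH-:1](C)[O+:5]=[CH:9]Cc1ccco1>>C[B:1](C)[O:5][CH2:9]Cc1ccco1`. The step drawn here, read from left to right, is a hydride shift from boron to carbon in the Lewis adduct of a borane and a carbonyl compound.

Now read the two sides against each other. H1 leaves B1 and ends up on C9: H1-C9 forms and B1-H1 breaks. C9-O5 drops to a single bond. B1 stays bonded to O5 and to its two methyl groups, and on the right it has three bonds in all. C9 now bears two hydrogens, so the chain from O5 to the ring runs through two methylene groups. Both formal charges are gone on the right. The furan ring is drawn the same on both sides.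

The drawing leaves open the route of H1 between B1 and C9: where the top of the climb comes, how high it is, and how far the bonds have changed there. For what comes next, energies are given in electronic energy at B3LYP-D3(BJ)/def2-SVP in the gas phase, unless something else is named, and a barrier is counted from the minimum at the reactant end of the path. Charges are IAO charges and bond orders are Wiberg bond orders in the IAO basis.

Where does the transition state lie? The transition state lies at 18% of the stretch of the path in which the bonds change. The atoms to look at are H1, C9 and B1, with the distance from H1 to C9 and the bond from B1 to H1. 18% into the stretch of the path in which the bonds change, the electronic energy at B3LYP-D3(BJ)/def2-SVP in the gas phase stands at 10.4 kcal/mol above the minimum at the reactant end of the path; H1-C9 is 1.92 Å long (bond order 0.10), B1-H1 is 1.25 Å long (0.80).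

How high is the top of the climb? The calculation finds a barrier of 10.4 kcal/mol in electronic energy above the minimum at the reactant end of the path at B3LYP-D3(BJ)/def2-SVP in the gas phase. Beside it stands a barrier of 9.4 kcal/mol in electronic energy above the minimum at the reactant end of the path at ωB97M-V/def2-TZVP//B3LYP-D3(BJ)/def2-SVP in the gas phase.

How far have the two changing bonds moved at the transition state? The two forming and breaking bonds have made 13% of their change in bond order at the transition state, on average: by that measure (under 40% early, over 60% late) it is early; where it lies on the way, in per cent of the stretch, is another measure. The path runs in one stage.

Now look at H1 again, between B1 and C9. 50% into the stretch of the path in which the bonds change, the electronic energy at B3LYP-D3(BJ)/def2-SVP in the gas phase stands at 0.5 kcal/mol above the minimum at the reactant end of the path; H1-C9 is 1.40 Å long (bond order 0.44), B1-H1 is 1.38 Å long (0.43). At 50% of that stretch the path is not yet at its end: the energy there lies 48.0 kcal/mol above the minimum at the product end of the path. The step comes out with a reaction energy in electronic energy between the minima at the two ends of the path at B3LYP-D3(BJ)/def2-SVP in the gas phase that comes to -47.5 kcal/mol.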